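How far along its path does the saddle point of this step lie, and where does that place it among the steps of its class?

On the left of `Fc1c(F)c(F)c(/[CH:6]=[O+:2]/[BH3-:8])c(F)c1F>>Fc1c(F)c(F)c([CH2:6][O:2][BH2:8])c(F)c1F`, carbon C6 carries one hydrogen and a pentafluorophenyl group and is double-bonded to oxygen O2, and O2 in turn carries boron B8, which bears three hydrogens, H8 among them. As drawn, from left to right, this step is a hydride shift from boron to carbon in the Lewis adduct of a borane and a carbonyl compound.

The reactant is pentafluorobenzaldehyde bound through its carbonyl oxygen to borane, with a formal plus charge on O2 and a formal minus charge on B8. The aryl group is a benzene ring of six carbons, five of which carry a fluorine atom. The remaining ring carbon is the point of attachment, and both of its ring neighbours carry fluorine. C6 is bonded directly to that attachment carbon. The reacting carbon therefore has three neighbours in the reactant: its hydrogen, the ring and O2. Boron has four: its three hydrogens and O2.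

The right-hand structure, `[BH2:8][O:2][CH2:6]c1c(F)c(F)c(F)c(F)c1F`, has the same atoms in a new arrangement. C6 now carries two hydrogens, the former H8 and the one it had from the start, and it keeps the ring and O2. O2 links C6 to B8, and B8 keeps two hydrogens. The formal charges of the reactant are gone, and the product is drawn with no charge on any atom.

Reading the two structures against each other gives the bond changes. H8-C6 forms and B8-H8 breaks, so H8 passes from boron to carbon within one molecule. C6-O2 drops to a single bond. B8-O2 is drawn as a single bond on both sides. One bond forms and one breaks, and the bonds of the fluorinated ring stand the same in both drawings, as does the bond from C6 to the ring.

The path leads from this adduct to this product, and what remains to be asked is how far H8-C6 and B8-H8 have come at its saddle point.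

At B3LYP-D3(BJ)/def2-SVP in the gas phase: electronic energies, counted from the minimum at the reactant end of the path; a bond's progress is the share made of its change in Wiberg bond order between the path's two ends. This step's barrier is 15.4 kcal/mol and its reaction energy -38.6 kcal/mol. The saddle point has H8-C6 at 2.02 Å (bond order 0.08) and B8-H8 at 1.25 Å (bond order 0.84). The 85 steps of its class, computed alike, have a median of 10% for how far the two forming and breaking bonds have come at the saddle point, and eight of ten lie between 4% and 14%; here it is 12% on the mean: this step lies inside that span. Up to a reaction energy of -37.5 kcal/mol, their median, these steps make up the more downhill half, with saddle points at a median of 12%; the other half at 10%: 2 points apart, the more downhill half the further along, but step by step the tie is weak (a correlation of -0.16 between reaction energy and progress; short of -0.50): in this class the two halves do not part clearly; this step is of the more downhill half. Three classes, computed alike and ordered by their median reaction energies, each with that median and, behind it, the median of how far the bonds have come at its saddle points: this step's own class, 85 steps: -37.5 kcal/mol, 10%; 174 steps of the kind a 6 pi electrocyclic ring closure: -22.7 kcal/mol, 40%; 128 steps of the kind a loss of carbon monoxide from a pyrrole-2,3-dione to an imidoylketene: +37.8 kcal/mol, 74%. A next step of this step's class has 6 points to allow for around the class's median: eight of ten or more of its steps keep within that. At the more reliable ωB97M-V/def2-TZVP the median reaction energy for the loss of carbon monoxide from a pyrrole-2,3-dione to an imidoylketene would be about +29 kcal/mol in place of +37.8 kcal/mol.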